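A: How high is the barrier when this amide turns about its carbonyl link to the ring nitrogen?

B: Begin with the drawing.

`CC(C)(C)[C@H]1CC[C@H:5]([C:6](=[O:1])[N:4]2[C@H:2](C)CN(c3ccccn3)C[CH2:3]2)CC1`

A: A cyclohexane carries a tert-butyl group at its far end and, at ring carbon C5, a carbonyl carbon C6 with oxygen O1. C6 is bonded to N4 of a piperazine ring. Within that ring, C2 carries a methyl group, C3 carries only hydrogens, and the far nitrogen bears a pyridine ring.

B: The moving part is C6-N4, with O1 and C5 on the carbon and C2 and C3 on the nitrogen. The motion is a turn about the bond from carbon to nitrogen of a tertiary amide.

A: Where do the figures come from?

B: Coordinates and energies were taken from OrbMol v2, which is a neural network potential.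

A: And what was forecast before anything ran?

B: The forecaster saw the kind of step, the drawing and a short note on the start, and no number. It reasoned that the nitrogen lone pair fed into the carbonyl, that rotation broke this donation, and that at the top N4 went pyramidal while the axis stretched toward a single bond and C6-O1 tightened a little. It took a simple open-chain dimethyl amide as its yardstick and judged that this molecule paid less, with the branched carbon C5 pressing against C3 at the outset and the methyl on C2, forced axial, adding congestion that twisting partly relieved. It also thought that a nitrogen held in a ring gave a slightly lower barrier than open-chain analogues. Working the other way, it reckoned that the pyridyl-bearing far nitrogen pulled a little electron density through the ring and slightly strengthened donation from N4 (a mistake, since such a pull weakens that donation), and it treated the remote tert-butyl group as an anchor holding C5 equatorial. It took the two rotamers as nearly equal in energy and chose a top with the lone pair oriented to keep the methyl clear of C5.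

A: And the calculation?

B: Gas-phase electronic energy is meant, measured from the starting minimum, except where stated. The turn costs a 16.7 kcal/mol barrier in electronic energy. The barrier rests on one initial conformer. Beside that figure stands 16.7 kcal/mol as the free energy of activation at 298 K and one atmosphere (Grimme's treatment of low modes).

A: How do the two ends compare?

B: The end minus the start comes to 0.1 kcal/mol in electronic energy, and the two count as level. In free energy at 298 K the end lies at 0.2 kcal/mol against the start. The side of O1 is held by C2 at the outset and by C3 at the finish.

A: What happens at C6-N4 itself?

B: C6-N4 comes to 1.45 Å at the top, against 1.36 Å at the outset and 1.36 Å at the finish. For the axis at the saddle point the guess, 1.45 Å, equals what was computed. At the outset the sum of the three bond angles at N4 is 359°, at the top about 335°, at the finish 359°. At the top C6-O1 reads 1.21 Å; it is 1.22 Å at the outset and 1.22 Å at the finish. C6-C5 moves from 1.52 Å through 1.51 Å at the top to 1.52 Å.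

A: And the groups around it?

B: At the top the dihedral angle O1-C6-N4-C3 comes to 53°; it is about 175° at the outset and about -5° at the finish. The torsion angle O1-C6-N4-C2 passes from about 5° through -71° at the top to about -175°. At the top both groups on N4 lean toward O1, one on each face of the carbonyl plane.

A: How did the forecast do on the height?

B: On the barrier in electronic energy the forecaster said 15.0 kcal/mol, which is 1.7 kcal/mol too low.

A: What stands behind the energies?

B: OrbMol v2 was built to copy ωB97M-V/def2-TZVPD.

A: What lies outside this route?

B: Only one of the two paths over the top was calculated.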